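Which bonds, named by their atom labels, have to be made and broken in `COC(=O)[C@@:1]12C[C@@H](C)[C@@H:4]([CH:5]=[CH:7]1)[O:2][C:9]2=O>>COC(=O)[C:1]1=[CH:7][CH:5]=[CH:4][C@H](C)C1.O=[C:9]=[O:2]`?

The step drawn here, read from left to right, is a retro-Diels-Alder loss of carbon dioxide from the bicyclic adduct of a 2-pyrone and an alkene.

Two bonds break: C1-C9 and C4-O2. No pair of atoms that stand apart in the reactant is bonded in the products.

What is the molecule on the left? It is a bicycle with C1 and C4 as its bridgeheads, joined by three bridges of two atoms each. One bridge is C7 and C5, with a double bond between them. One is C9 and O2, part of a cyclic ester with C9 as its carbonyl carbon. The third is made of two saturated carbons.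

What stands on the right? One molecule is carbon dioxide, made up of C9, O2 and the carbonyl oxygen of C9. The other is a six-membered carbon ring with two double bonds.

How do the remaining bonds differ between the two sides? In the ring, C1-C7 rises to a double bond, C5-C4 rises to a double bond and C7-C5 drops to a single bond. O2-C9 rises to a double bond in carbon dioxide.

What stands at the reacting atoms? C1 bears the methyl ester group and C4 a single hydrogen. The third bridge has a methylene group next to C1 and a carbon bearing a methyl group next to C4.

The two levels differ in how the energy is computed, not in the structures: the geometries are those of B3LYP-D3(BJ)/def2-SVP; electronic energies in the gas phase are used throughout; each reaction energy is taken between the separate, relaxed molecules of the two sides.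

For this step the calculation gives a reaction energy of -8.4 kcal/mol at B3LYP-D3(BJ)/def2-SVP and of -15.4 kcal/mol at B3LYP-D3(BJ)/def2-TZVP; that is a shift of -7.0 kcal/mol.

Among the 384 steps counted for this class, the same change of level shifts the reaction energy by -6.7 kcal/mol in the median, by -7.5 kcal/mol to -6.2 kcal/mol in eight of ten; among those counted, this step lies inside that span.

On a further step of the class, take 6.7 kcal/mol off the value at B3LYP-D3(BJ)/def2-SVP, and the result estimates that step's reaction energy at B3LYP-D3(BJ)/def2-TZVP, usually to within 0.8 kcal/mol (how far that span reaches from its median); the margin is on the shift between the two levels alone, not on how accurate either level is.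

Worked on this step, -8.4 kcal/mol less 6.7 kcal/mol makes -15.1 kcal/mol, against -15.4 kcal/mol at B3LYP-D3(BJ)/def2-TZVP, a gap of 0.3 kcal/mol, inside the margin.

How often such an estimate holds was counted on some computed cases of the class; for further cases it may hold less often.

For steps of this kind the more reliable ωB97M-V/def2-TZVP puts the reaction energy about 8 kcal/mol higher than B3LYP-D3(BJ)/def2-TZVP does, which would make it about -7 kcal/mol for this step.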